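Start with the drawing, and with what sits on or next to the reacting atoms: `C[C:9]1(C)[CH:8]=[CH:4][C:1](c2cccc([N+](=O)[O-])c2)=[CH:5][S:2]1>>C[C:9](C)=[CH:8]/[CH:4]=[C:1](/c1cccc([N+](=O)[O-])c1)[CH:5]=[S:2]`. The step drawn here, read from left to right, is a six-electron ring opening of a 2H-thiopyran, in which the bond from sulfur to the saturated ring carbon breaks, to an open-chain thiocarbonyl compound with a cis middle double bond.

Which atoms do you look at? Take the reactant, `C[C:9]1(C)[CH:8]=[CH:4][C:1](c2cccc([N+](=O)[O-])c2)=[CH:5][S:2]1`: its ring has six atoms, S2, C5, C1, C4, C8 and C9. What does C9 carry? It carries two methyl groups and no hydrogen, and its ring neighbours are S2 and C8. S2 has C9 and C5 as its neighbours and bears nothing else. C5 has one hydrogen, and a double bond joins it to C1. C1 bears the aryl group, a phenyl ring with a nitro group in the meta position. C4 and C8 carry one hydrogen each, and a double bond joins them.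

Which bond is lost? S2-C9 breaks; it is the one bond that breaks in this step, and none forms. What happens along the chain of atoms between S2 and C9? S2-C5 rises to a double bond. C1-C5 drops to a single bond. C4-C1 rises to a double bond, C8-C4 drops to a single bond, and C9-C8 rises to a double bond.

What is new in the product, `C[C:9](C)=[CH:8]/[CH:4]=[C:1](\[CH:5]=[S:2])c1cccc([N+](=O)[O-])c1`? The ring is gone, and you now have an open chain with two different ends. S2 stands at one end and bears only its double bond to C5. C9 stands at the other end and bears its two methyl groups and a double bond to C8.

In this class one molecule passes through the saddle point; its barriers here are measured from the reactant at its lowest located minimum, at B3LYP-D3(BJ)/def2-SVP, on that level's own geometries and harmonic frequencies, the gas ideal at 1 atm, 298.15 K. To the electronic barrier are added the changes in zero-point energy and thermal enthalpy and the entropy term, which is minus the temperature times the change in entropy. -1.7 kcal/mol: that is the correction of this step, whose barrier is 23.8 kcal/mol in electronic energy and 22.1 kcal/mol in free energy. A lone molecule gives up neither its translation nor much of its rotation on the way up, so the entropy term stays small: -0.3 kcal/mol. -1.6 kcal/mol is the median correction over 53 of the class's steps, and -2.2 kcal/mol to -1.4 kcal/mol holds four in five of them; the step told here lies inside that range. With only the electronic barrier of a further step in hand: take off 1.6 kcal/mol, keep 0.6 kcal/mol as margin; at least four of five counted steps lay inside. Here: 22.2 kcal/mol with the median correction, 22.1 kcal/mol by the calculation: 0.1 kcal/mol apart, inside the margin. On the same geometries the more reliable ωB97M-V/def2-TZVP gives this step an electronic barrier of 31.9 kcal/mol.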